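A: On the reactant side of `CC(=O)O[C@@H]1C[C@@:3]2(C)[N:1]=[CH:9][C@@H:7]1[N:5]=[N:2]2>>CC(=O)O[C@@H]1C[C:3](C)=[N:1][CH:9]=[CH:7]1.[N:5]#[N:2]`, C3 bears a methyl group and stands next to a methylene carbon, while C7 bears one hydrogen and stands next to the ring carbon that carries the acetate group.

B: What links C3 and C7?

A: Three bridges of two atoms each. N1 and C9 form one, joined by a double bond. N2 and N5 form another, also joined by a double bond. The methylene carbon and the acetate-bearing carbon form the third. C3 and C7 are the two bridgeheads.

B: Which bonds have to go?

A: The two that tie the nitrogen bridge to the bridgeheads. C3-N2 and N5-C7 break in this step, and N2 with N5 leaves as dinitrogen. N2-N5 rises to a triple bond.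

B: And what stays behind?

A: A six-membered ring, made of the same six atoms that form a ring in the reactant as drawn. Inside it, C3-N1 rises to a double bond, C9-N1 drops to a single bond, and C7-C9 rises to a double bond. C3, N1, C9 and C7 then form a chain of alternating double and single bonds.

B: Do the groups on the ring change?

A: As drawn, they stay where they are. The methyl group remains on C3, the hydrogens remain on C7 and C9, and the acetate group remains on its carbon, which now stands next to the doubly bonded C7. The methylene carbon still stands between that carbon and C3. Of the three stereocentres drawn in the reactant, one remains in the product: the acetate-bearing carbon.

B: How high is the barrier to all of this?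

A: No structure was relaxed in a solvent: each number there rests on single points at the gas-phase geometries and is set against the gas phase; energies are electronic, at B3LYP-D3(BJ)/def2-SVP, the barrier counted from the minimum at the reactant end of the path; 0.5 kcal/mol or less counts as about the same.

B: In the calculation, this step has a barrier of 6.3 kcal/mol in the gas phase.

A: Acetonitrile raises the barrier by 1.6 kcal/mol in the conductor-like model and raises it by 1.9 kcal/mol in SMD.

B: Toluene raises the barrier by 0.9 kcal/mol in the conductor-like model and raises it by 0.9 kcal/mol in SMD.

A: Of the two solvents in the conductor-like model, acetonitrile gives the higher barrier, by 0.7 kcal/mol.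

B: By charge is meant the IAO charge.

A: The labelled atoms are the bridgeheads C3 and C7 and the four atoms N1, C9, N2 and N5 of the two doubly bonded bridges; at them C3-N2 and N5-C7 break, C3-N1 and C7-C9 rise to double bonds, N2-N5 rises to a triple bond, and C9-N1 drops to a single bond.

B: At the transition state the labelled atoms bear about as much charge, signs aside, as at the reactant end of the path. In every 100 steps computed alike whose labelled atoms bear about as much charge, signs aside, at the transition state, acetonitrile in the conductor-like model lowers the barrier in 51, raises it in 16 and leaves it about the same in 33: this step belongs to the 16 with the higher barrier; in SMD acetonitrile raises this step's barrier.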